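Start with what the forecaster had on the desk, and what it lacked. It had the two drawn molecules, the list of bonds that change, the method and the medium. It had no energy, no length and no bond order from the calculation. You are in the same position for the next few minutes.

Look at the drawings. Partner A is `[CH:7]#[N+:4][NH-:6]`, which bears N4, N6 and C7, and partner B is `C[C:8]#[C:2]CO`, which bears C2 and C8. In partner A the three heavy atoms stand in a row, C7 joined to N4 and N4 joined to N6, with a formal positive charge on N4 and a formal negative charge on N6. In partner B the carbon-carbon triple bond lies between C2 and C8; C8 carries a methyl group and C2 carries a hydroxymethyl group. What has to happen? C7-C2 forms and N6-C8 forms, and a ring closes. The product `Cc1[nH]ncc1CO` is a ring of five atoms as drawn.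

Now the reasoning from the structures alone. The forecaster pictured both new bonds being made in a single event. The forecaster thought that the carbon end of partner A carries the greater weight of the filled frontier orbital. The forecaster judged, probably wrongly, that C2 would be the slightly more electrophilic carbon of the triple bond (that is more likely the methyl-bearing C8). From these two points it reasoned that the carbon-carbon contact should be the tighter one at the saddle point, and that the nitrogen-carbon contact should be noticeably longer. On the energy, the forecaster argued that partner A should be very reactive. The forecaster also reasoned that the two groups on partner B could turn out of the way of the incoming partner. It expected a strong release of energy, since a stable ring would be built from a triple bond and a linear three-atom unit. The forecaster concluded that the saddle point should look like the starting pair, with long forming bonds, and that the barrier would be a low one.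

So much for the pencil. Where do the two partners stand when the energy is at its top? Take the carbon-carbon contact: the optimised saddle point has C7-C2 at 2.31 Å at the transition state, against C7-C2 at 1.42 Å at the product end of the path. The blind forecast of 2.18 Å for C7-C2 at the transition state is 0.13 Å shorter than the calculated value and counts as a hit. And the other contact? There the same structure shows N6-C8 at 2.44 Å, and the ring once closed has N6-C8 at 1.36 Å at the product end of the path. For this distance, the blind forecast of 2.42 Å for N6-C8 at the transition state is 0.02 Å shorter than the calculated value and counts as a hit.

Lengths are one measure; how far have the bonds themselves come? A word on definitions before you read on: charges are IAO charges and bond orders are Wiberg bond orders in the IAO basis, at B3LYP-D3(BJ)/def2-SVP. By that measure C7-C2 has covered 17% of the way to its product bond order at the transition state, and N6-C8 has covered 15% of the way to its product bond order. Averaged, the two forming bonds have made 16% of their change in bond order on average. The triple bond of partner B can be asked the same thing, and the answer is a bond order of 2.55 for C2-C8. On the look of the saddle point, then, the blind forecast that the transition state would be early holds: this is an early transition state.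

What does it cost to get there? You need a convention for the energies: what follows is electronic energy at ωB97M-V/def2-TZVP on geometries from B3LYP-D3(BJ)/def2-SVP in the gas phase wherever nothing else is named, with each barrier counted from the complex of the two partners. One way of taking the climb apart is to bend each partner alone into the shape it has at the top and then let the two meet: the 10.8 kcal/mol of electronic energy to distort partner A, the 6.7 kcal/mol of electronic energy to distort partner B and the electronic interaction energy of -10.5 kcal/mol between them add up to the barrier of 7.0 kcal/mol in electronic energy above the separated molecules at B3LYP-D3(BJ)/def2-SVP in the gas phase. At the far end of the path, the calculation finds a reaction energy in electronic energy between the minima at the two ends of the path at ωB97M-V/def2-TZVP//B3LYP-D3(BJ)/def2-SVP in the gas phase that comes to -104.6 kcal/mol. And how high is the top itself, counted from the pair already in contact? The result is a barrier in electronic energy above the complex of the two partners at ωB97M-V/def2-TZVP//B3LYP-D3(BJ)/def2-SVP in the gas phase that comes to 15.6 kcal/mol. Set beside that number, the blind forecast of 13.0 kcal/mol for the barrier in electronic energy above the complex of the two partners at ωB97M-V/def2-TZVP//B3LYP-D3(BJ)/def2-SVP in the gas phase lies 2.6 kcal/mol under the calculated value.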